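`C[B:9](C)[C@H:8]1[CH:7]=[CH:5][CH:1]=[C:6]1c1cccc(Cl)c1>>C[B:9](C)[C@@H:7]1[CH:8]=[C:6](c2cccc(Cl)c2)[CH:1]=[CH:5]1`

`C[B:9](C)[C@H:8]1[CH:7]=[CH:5][CH:1]=[C:6]1C1CC1>>C[B:9](C)[C@@H:7]1[CH:8]=[C:6](C2CC2)[CH:1]=[CH:5]1`

Each of the two reactions drawn here, read from left to right, is a [1,5]-sigmatropic shift of a boryl group around a cyclopentadiene ring.

Single change between the two drawings: the group on C6, a 3-chlorophenyl group in the 3-chlorophenyl member and a cyclopropyl group in the cyclopropyl member. In the 3-chlorophenyl group the chlorine stands meta to the point of attachment. The cyclopropyl group is a three-membered carbon ring. Each reactant is a five-membered carbon ring with two double bonds and one saturated carbon, and that carbon carries a dimethylboryl group and a hydrogen. Labels for both: the saturated carbon is C8, the boron is B9, and C8 has C7 and C6 as its ring neighbours. The ring double bonds are C7-C5 and C1-C6, linked by C5-C1.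

Drawn bond changes, in both members: B9-C7 forms and B9-C8 breaks. Around the ring, C8-C6 rises to a double bond, C5-C1 rises to a double bond, C7-C5 drops to a single bond and C1-C6 drops to a single bond. The changed group sits next to the reacting atoms: C6 is bonded directly to C8, the carbon that gives up boron, and it lies two ring bonds from C7, the carbon that takes boron. C6 itself forms no bond to boron. Each product is a dimethylboryl cyclopentadiene, an isomer of its reactant, with boron on C7, now the saturated carbon, and the changed group on C6.

Either member's barrier starts from the reactant at its lowest located minimum; the barriers are told in electronic energy, all of them at B3LYP-D3(BJ)/def2-SVP; a gap is called only where it is larger than 1.0 kcal/mol; both media are asked on one set of geometries, optimised in the gas phase. In the gas phase, the 3-chlorophenyl member has a barrier of 5.0 kcal/mol and the cyclopropyl member one of 3.6 kcal/mol; the cyclopropyl member's is the lower by 1.4 kcal/mol. The 3-chlorophenyl member comes to a barrier of 5.2 kcal/mol in a conductor-like polarizable continuum model of acetonitrile, the cyclopropyl member to one of 3.7 kcal/mol; between the two lies a gap of 1.5 kcal/mol, the cyclopropyl member being the lower. Going from the gas phase to the conductor-like model of acetonitrile, the barrier of the 3-chlorophenyl member moves by +0.2 kcal/mol, that of the cyclopropyl member by +0.1 kcal/mol: the gap (the cyclopropyl member's barrier less the 3-chlorophenyl member's) goes from -1.4 kcal/mol to -1.5 kcal/mol and so moves by 0.1 kcal/mol. For the 71 pairs counted in this class, which 53 reactions make up, 0.1 kcal/mol is the median size of a barrier's move and 0.2 kcal/mol that of a gap's; eight of ten gaps move by 0.9 kcal/mol or less; counted over the 45 pairs whose gap is called in the gas phase: the same order in the conductor-like model of acetonitrile in 30, the other order in none, too close to call in 15; this pair is one of those counted. Where a further pair of the class comes in, the estimate of the gap in the conductor-like model of acetonitrile is the gap in the gas phase, to within 0.9 kcal/mol in eight cases of ten; a single barrier moves no further here than a gap: 0.1 kcal/mol in the median against 0.2 kcal/mol; the 0.9 kcal/mol comes from the spread of the gaps' moves and holds nothing of the error of the continuum model. Here the gap moves by 0.1 kcal/mol and so lies within the 0.9 kcal/mol that eight of ten keep; the cyclopropyl member has the lower barrier in the gas phase and in the conductor-like model of acetonitrile alike: the order holds.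

How often such an estimate holds was counted on some computed cases of the class; for further cases it may hold less often.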